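Bonds to make and break in `C/[N:3]=[N+:8](\C)[N-:5]C(=O)C(F)(F)F.Br[C:7]#[CH:6]>>C[N:3]1[N:8](C)[N:5](C(=O)C(F)(F)F)[C:7](Br)=[CH:6]1`: N3-C6 and N5-C7 form, and the list of breaks is empty. As drawn, from left to right, this step is a 1,3-dipolar cycloaddition of an azimine to an alkyne. The azimine is a chain of three nitrogens, N3, N8 and N5. N3 carries a methyl group and is double-bonded to N8. N8 also carries a methyl group, along with the formal positive charge. N5 carries the formal negative charge and a trifluoroacetyl group, attached through its carbonyl carbon. The alkyne is bromoacetylene: C7 carries the bromine, C6 carries a hydrogen, and a triple bond joins the two carbons. N3 ends up on C6, the hydrogen-bearing carbon, and N5 on C7, the bromine-bearing carbon. N3-N8 drops to a single bond, and C6-C7 drops to a double bond. The product is a five-membered ring of N3, N8, N5, C7 and C6, with the formal charges gone from N8 and N5. Each of the three ring nitrogens has three single bonds as drawn. The level is B3LYP-D3(BJ)/def2-SVP throughout, and the kind of energy is electronic; every barrier is taken from the separated molecules; the geometries are those optimised in the gas phase, and a solvent model enters by single-point energies on them. From a conductor-like polarizable continuum model of acetonitrile to the SMD (solvation model based on density) continuum model of acetonitrile this step's barrier goes from 11.6 kcal/mol to 9.9 kcal/mol: a change of -1.7 kcal/mol. Across the 418 steps counted in this class, this change of model moves the barrier by -1.0 kcal/mol in the median; -1.5 kcal/mol to -0.5 kcal/mol covers eight of ten steps; this step belongs to those counted and lies below that span. Should a further step of the class come up, take 1.0 kcal/mol off its barrier in the conductor-like model of acetonitrile to estimate the one in the SMD model of acetonitrile, plus or minus 0.5 kcal/mol, the span's greatest distance from the median; the margin is as wide as the shift scatters in the class and says nothing of a model's accuracy. With this step's own numbers the rule reads 11.6 kcal/mol less 1.0 kcal/mol, or 10.6 kcal/mol, beside 9.9 kcal/mol computed in the SMD model of acetonitrile, a distance of 0.7 kcal/mol, outside the margin; had nothing been taken off, 1.7 kcal/mol would lie between the two.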